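How high is the barrier of the step `C[C:7]1=[C:3](c2ccc(F)cc2)[CH2:2][C:4](=[O:5])[CH2:8]1>>C[C:7]([C:3](c1ccc(F)cc1)=[CH2:2])=[CH2:8].[C-:4]#[O+:5]`, and how far does that number differ from level to level?

Two bonds have to break, C2-C4 and C8-C4, and the drawing shows no bond forming between atoms that were apart. Four other bonds change their order: C2-C3 rises to a double bond, C7-C8 rises to a double bond, and C4-O5 rises to a triple bond, while C3-C7 drops to a single bond. The reactant `C[C:7]1=[C:3](c2ccc(F)cc2)[CH2:2][C:4](=[O:5])[CH2:8]1` is a five-membered ring in which the carbonyl carbon C4 is bonded to the methylene carbons C2 and C8. C3 carries the fluorophenyl group, C7 carries the methyl group, and a double bond joins C3 and C7. With C4 gone along with O5, the chain C2, C3, C7, C8 remains as the diene `C=C(C)C(=C)c1ccc(F)cc1`, beside carbon monoxide `[C-]#[O+]`. The step drawn here, read from left to right, is a cheletropic loss of carbon monoxide from a cyclic ketone to a diene.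

The saddle point and the minima on both sides were optimised at B3LYP-D3(BJ)/def2-SVP in gas phase, and B3LYP/def2-SVP and M06-2X/6-31G(d) are single points on those geometries. What does the dispersion term do to the barrier? Which way does the barrier shift at M06-2X/6-31G(d), and by how much? What do the three barriers come to?

For what comes next, unless something else is named, an energy here is an electronic energy at B3LYP-D3(BJ)/def2-SVP in the gas phase, and a barrier is counted from the reactant at its lowest located minimum. Start with the pair of levels that differ by the dispersion term alone. At B3LYP-D3(BJ)/def2-SVP, in electronic energy, the D3(BJ) dispersion term lowers the barrier, counted from the reactant at its lowest located minimum, by 1.7 kcal/mol. Next comes the level with another functional and another basis set. Set against B3LYP-D3(BJ)/def2-SVP, M06-2X/6-31G(d)//B3LYP-D3(BJ)/def2-SVP raises the barrier, counted from the reactant at its lowest located minimum, by 1.2 kcal/mol, both in electronic energy in the gas phase.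

Now the barriers themselves, in the same order of levels. With the saddle point and the minima on both sides kept as optimised at B3LYP-D3(BJ)/def2-SVP, the barrier in electronic energy above the reactant at its lowest located minimum in the gas phase comes to 56.2 kcal/mol at B3LYP-D3(BJ)/def2-SVP, 57.9 kcal/mol at B3LYP/def2-SVP and 57.4 kcal/mol at M06-2X/6-31G(d).

Now the two sides of the step: the ketone on the left, and on the right the diene and carbon monoxide as separate molecules. How far apart do they lie in energy? The calculation arrives at a 32.6 kcal/mol reaction energy in electronic energy between the separate, relaxed molecules of the two sides at B3LYP-D3(BJ)/def2-SVP in the gas phase. Next stands a 29.8 kcal/mol reaction energy in electronic energy between the separate, relaxed molecules of the two sides at B3LYP/def2-SVP//B3LYP-D3(BJ)/def2-SVP in the gas phase. Then comes a 30.6 kcal/mol reaction energy in electronic energy between the separate, relaxed molecules of the two sides at M06-2X/6-31G(d)//B3LYP-D3(BJ)/def2-SVP in the gas phase.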